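The bonds to be made and broken are read from the labels of `C[C:2]([CH3:5])=[CH:7][N-:1][N+:6]#[C:4]C(F)(F)F>>C[C:2](=[CH2:5])/[CH:7]=[N:1]\[N:6]=[CH:4]\C(F)(F)F`: H5-C4 forms and H5-C5 breaks. The step drawn here, read from left to right, is a [1,6] shift of hydrogen from a methyl group, cis to the dipole on the far carbon of the vinyl group, to the nitrile carbon of an N-vinyl nitrile imine, giving an azine. This shift is one of two rival steps of this nitrile imine, and this calculation does not show it to beat the other, ring closure to a 4H-pyrazole.

What is the reactant? It carries two formal charges, a negative one on N1 and a positive one on N6. N6 is triple-bonded to C4, and C4 bears the trifluoromethyl group. N1 is also joined to C7, a carbon with one hydrogen, and C7 is double-bonded to C2. C2 bears two methyl groups; one of them is C5, and H5 is one of its three hydrogens.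

Which atoms lie between the two carbons that exchange H5? C2, C7, N1 and N6, in that order along the chain.

What is new in the product? It is drawn with no formal charges. C5-C2 rises to a double bond, which makes C5 a methylene end. C2-C7 drops to a single bond, and C7-N1 rises to a double bond. C4 now bears the former H5 beside the trifluoromethyl group, and its link to N6 is drawn double.

Geometries from B3LYP-D3(BJ)/def2-SVP; on them electronic energies in the gas phase, barriers from the reactant at its lowest located minimum. At B3LYP-D3(BJ)/def2-SVP this step's barrier is 25.6 kcal/mol, at ωB97M-V/def2-TZVP 27.8 kcal/mol: a move by +2.2 kcal/mol. The moves of 99 steps computed alike in its class have the median +1.3 kcal/mol; between -0.2 kcal/mol and +2.3 kcal/mol fall eight of ten moves: this step lies inside that span. In size the class's median move, +1.3 kcal/mol, stays under the allowance, so the allowance matters more; for a next step computed alike, put the ωB97M-V/def2-TZVP barrier at the B3LYP-D3(BJ)/def2-SVP barrier plus the class's median, allowance 1.5 kcal/mol: for eight of ten or more of the counted steps the allowance was enough. With no median added, this step's two barriers, 25.6 kcal/mol and 27.8 kcal/mol, are 2.2 kcal/mol apart; adding the median gives 26.9 kcal/mol and leaves 0.9 kcal/mol: within the allowance. The 99 steps counted include this step.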